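`FC(F)(F)[C:5]#[C:2]C(F)(F)F.C[BH:6]C`

The bonds to be made and broken, C5-B6, C2-H6 and B6-H6, are read off this drawing of the step: `FC(F)(F)[C:5]#[C:2]C(F)(F)F.C[BH:6]C>>C[B:6](C)/[C:5](C(F)(F)F)=[CH:2]/C(F)(F)F`. As drawn, from left to right, this step is a hydroboration of an alkyne by a free monomeric borane, boron and hydrogen adding to one side over four centres. Two bonds form, C5-B6 and C2-H6, and one breaks, B6-H6. On the left stand two separate molecules. One is a four-carbon alkyne with its triple bond between C5 and C2, and a trifluoromethyl group on each of these two carbons. The alkyne is drawn alike at both ends, so boron on either carbon gives the same product. The other molecule is dimethylborane, in which B6 carries two methyl groups and the hydrogen H6. The drawing shows it as a single boron centre with three bonds, with no second borane unit attached. On the right stands one molecule, a vinylborane. C5 now holds boron, and C2 holds the hydrogen that came from boron. C5-C2, a triple bond on the left, is a double bond on the right. B6 again has three bonds, with C5 in the place of H6. As drawn, B6 and H6 stand on the same side of that double bond, and the two trifluoromethyl groups stand on the opposite side. The two reaction energies told here are taken between the separate, relaxed molecules of the two sides, as the product side's energy less the reactant side's; the class is one in which two molecules become one; energies, geometries and harmonic frequencies alike come from B3LYP-D3(BJ)/def2-SVP, gas phase. The electronic reaction energy of this step, -63.6 kcal/mol, becomes -59.6 kcal/mol with zero-point energy: the correction amounts to +4.0 kcal/mol. Zero-point energy is what vibrations hold even at absolute zero; two molecules end as one, so free motion has turned into further vibrations, and the product side holds more zero-point energy. Whatever the class, over 22,029 computed steps in which two molecules become one, the largest with 28 non-hydrogen atoms, the median correction is +4.5 kcal/mol, four in five from +3.4 kcal/mol to +5.6 kcal/mol; for a similar step of a class not counted here: add 4.5 kcal/mol to its electronic reaction energy; margin 1.1 kcal/mol. That count is mostly of cycloadditions, though, and a whole class of any kind can lie outside its margin. Narrowed to this class (104 counted steps) the median correction is +4.4 kcal/mol and four in five fall between +3.8 kcal/mol and +4.6 kcal/mol; this step's own correction lies inside that range. The class's rule gives a further step's reaction energy with zero-point energy as its electronic reaction energy plus 4.4 kcal/mol, give or take 0.6 kcal/mol, that range's farthest reach from its median; both margins are on the correction between the two kinds of energy, neither on the level's own error. On this step the coarser rule gives -59.1 kcal/mol against -59.6 kcal/mol computed: 0.5 kcal/mol apart, inside the coarser rule's margin of 1.1 kcal/mol. Worked with the class's median, -63.6 kcal/mol plus 4.4 kcal/mol comes to -59.2 kcal/mol, 0.4 kcal/mol from the computed -59.6 kcal/mol, inside the class's margin of 0.6 kcal/mol; on this step the class's rule is the closer of the two.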